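Student: Looking at `[BH3-:8][NH3+:1].Fc1c(F)c(F)c(C[CH:9]=[O:3])c(F)c1F>>[BH2:8][NH2:1].Fc1c(F)c(F)c(C[CH2:9][OH:3])c(F)c1F`, what has to happen to the atoms, and how far does the barrier of this step differ between two kinds of calculation?

Tutor: Two bonds have to be made, H1-O3 and H8-C9, and two have to be broken, H1-N1 and B8-H8. The step drawn here, read from left to right, is a transfer of two hydrogens from an amine borane to a carbonyl group.

Take the left side of the arrow. In the amine borane, B8 and N1 are neighbours joined by a single bond. B8 carries three hydrogens, one of them H8, and a formal negative charge. N1 carries three hydrogens, one of them H1, and a formal positive charge. The two hydrogens that travel start out on neighbouring atoms, one on boron and one on nitrogen.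

The other molecule is an aldehyde. Its carbonyl carbon C9 carries one hydrogen and a methylene group, and it is doubly bonded to O3, which bears nothing else. The methylene group links to a benzene ring of six carbons; five of them bear fluorine, and the sixth bears the methylene group. The ring and its fluorine atoms take part in none of the changes as drawn, and the methylene group keeps its two hydrogens.

Now read the labels in pairs: H1 leaves N1 for O3, and H8 leaves B8 for C9. C9-O3 drops to a single bond.

On the right, O3 is a hydroxyl oxygen bearing the former H1, and C9 carries two hydrogens, the former H8 being the new one: the aldehyde has become an alcohol. B8 and N1 each bear two hydrogens and no formal charge.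

The geometries come from B3LYP-D3(BJ)/def2-SVP; the barriers, electronic energies in the gas phase, count from the complex of the two partners. The two molecules first bind to a complex that lies 11.5 kcal/mol below them at B3LYP-D3(BJ)/def2-SVP; the saddle point lies above that complex and 1.8 kcal/mol below the separated molecules: hence the barriers here count from the complex. Keep basis-set superposition in mind: with a double-zeta basis, partners that sit close use each other's basis functions, so the complex and the saddle point both come out a few kcal/mol too low relative to the separated molecules. From B3LYP-D3(BJ)/def2-SVP to B3LYP-D3(BJ)/def2-TZVP this step's barrier goes from 9.7 kcal/mol to 10.3 kcal/mol: by +0.6 kcal/mol. Among the 155 steps of its class computed alike the median move is +1.4 kcal/mol; between +0.7 kcal/mol and +1.9 kcal/mol lie eight of ten: this step lies under the lower end of that span. What to allow for on a next step of this class computed alike: 0.7 kcal/mol around the barrier at B3LYP-D3(BJ)/def2-SVP with the class's median added, as in eight of ten or more of these steps. For this step the sum is 11.1 kcal/mol and the barrier at B3LYP-D3(BJ)/def2-TZVP 10.3 kcal/mol: 0.8 kcal/mol apart, outside the allowance; with nothing added the two barriers lie 0.6 kcal/mol apart; this step is itself among the 155 steps counted.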